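Which bonds change in the step `CC[CH2:8][NH:9][CH2:7][CH2:1]O>>CC/[CH:8]=[NH+:9]\[CH2-:7].O[CH3:1]`, and what class of steps does that place it in? A class means here the same pattern of bonds that form, break or change their order, between the same elements; its members are steps of two public data sets, computed anew.

The bond to be made is C1-H8; the bonds to be broken are C1-C7 and C8-H8. The reactant is an open-chain secondary amino alcohol with no ring. Its nitrogen, N9, bears one hydrogen and two carbon chains. One chain is a propyl group attached through C8, a methylene carbon that bears H8, one further hydrogen and an ethyl group. The other chain has two carbons: C7 is the methylene carbon on N9, and C1 is the methylene carbon joined to C7 that bears the hydroxyl group. The reacting atoms are C1, C7, N9, C8 and H8, and at the saddle point they form a ring of five atoms. One molecule enters the step and two leave it. One of the two is methanol: C1, cut off from C7, has taken up H8 and still bears its hydroxyl group and its two original hydrogens. The other holds the three-atom chain C8, N9, C7. In it C8-N9 rises to a double bond. N9 keeps its hydrogen and bears a formal positive charge. C7 is a methylene end with a formal negative charge, and C8 keeps its ethyl group and one hydrogen. The two formal charges sit on neighbouring atoms, and this product is neutral overall, as are methanol and the reactant.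

Counted from the minimum at the reactant end of the path: electronic energies, gas phase, geometries from B3LYP-D3(BJ)/def2-SVP throughout. 86.9 kcal/mol at M06-2X/def2-TZVP, 87.4 kcal/mol at ωB97M-V/def2-TZVP: this step's barrier moves by +0.5 kcal/mol between the two. Among the 79 steps of its class computed alike the median move is +0.4 kcal/mol; between -0.1 kcal/mol and +0.8 kcal/mol lie eight of ten: this step lies inside that span. A small median move, +0.4 kcal/mol: what counts on a next step of this class computed alike is the allowance, 0.5 kcal/mol around the barrier at M06-2X/def2-TZVP with the median added: it held in eight of ten or more of these steps. For this step too the sum came within the allowance: 87.3 kcal/mol, 0.1 kcal/mol from its barrier at ωB97M-V/def2-TZVP; with nothing added the two barriers lie 0.5 kcal/mol apart; this step is one of the 79 steps counted.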